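Notes for later me, one step only. Bonds to make in `CC(=O)[N-:8]/[N+:1](C)=[N:3]/C.CO/[CH:7]=[CH:9]/C>>CO[C@@H:7]1[N:3](C)[N:1](C)[N:8](C(C)=O)[C@H:9]1C`: N3-C7 and N8-C9. N3-N1 drops to a single bond, and C7-C9 drops to a single bond.

The step drawn here, read from left to right, is a 1,3-dipolar cycloaddition of an azimine to an alkene.

Reading the left side: N8 carries the acetyl group and the formal negative charge, N1 carries a methyl group and the formal positive charge, and N3 carries the second methyl group. N1 is the middle atom of the three-nitrogen chain and gets no new bond. On the alkene, C7 carries the methoxy group and C9 carries a methyl group, and each of these two carbons holds one hydrogen. N3 goes onto C7 and N8 goes onto C9. The acetyl group stays on N8 and the methoxy group stays on C7. In the drawn product N3 is bonded to C7, N1 and its methyl group; N1 to N3, N8 and its methyl group; N8 to N1, C9 and the acetyl group. Every atom of both partners stays in the drawn product `CO[C@H]1[C@H](C)N(C(C)=O)N(C)N1C`, which holds a five-membered ring of three nitrogens and two carbons and carries zero formal charges.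

What follows is electronic energy at B3LYP-D3(BJ)/def2-SVP in the gas phase wherever nothing else is named, with each barrier counted from the complex of the two partners. The charges are IAO charges and the bond orders are of Wiberg's kind, in the IAO basis.

Atoms to watch: N3 with C7, N8 with C9. In the calculation, 2% into the stretch of the path in which the bonds change, the electronic energy at B3LYP-D3(BJ)/def2-SVP in the gas phase stands at 10.1 kcal/mol above the complex of the two partners; N3-C7 is 2.54 Å long (bond order 0.06), N8-C9 is 2.69 Å long (0.05).

Where does the transition state lie on this stretch? The transition state lies at 48% of the stretch of the path in which the bonds change. And N3 with C7, N8 with C9 at that place? On the computed path, 48% into the stretch of the path in which the bonds change, the electronic energy at B3LYP-D3(BJ)/def2-SVP in the gas phase stands at 20.1 kcal/mol above the complex of the two partners; N3-C7 is 2.04 Å long (bond order 0.41), N8-C9 is 2.19 Å long (0.34).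

How high is that saddle point? The calculation puts the climb at a barrier of 20.1 kcal/mol in electronic energy above the complex of the two partners at B3LYP-D3(BJ)/def2-SVP in the gas phase. Beside that stands a barrier of 23.2 kcal/mol in electronic energy above the complex of the two partners at ωB97M-V/def2-TZVP//B3LYP-D3(BJ)/def2-SVP in the gas phase.

This path runs through the endo transition state. Endo and exo go by the alkene's methyl group here, and not by its ether group. Judged by how far the bond changes have come, the transition state is early. Along the path the bonds change in one stage.

What do N3 with C7 and N8 with C9 look like on the other side of the saddle? Here the calculation has it that 96% into the stretch of the path in which the bonds change, the electronic energy at B3LYP-D3(BJ)/def2-SVP in the gas phase stands at 11.4 kcal/mol below the complex of the two partners; N3-C7 is 1.51 Å long (bond order 0.95), N8-C9 is 1.67 Å long (0.85).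

Note that the point at 96% of that stretch is not the path's end: its energy stands 13.7 kcal/mol above the minimum at the product end of the path. The whole step has a -25.1 kcal/mol reaction energy in electronic energy between the minima at the two ends of the path at B3LYP-D3(BJ)/def2-SVP in the gas phase.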